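The bonds at stake appear in the reaction as drawn, `O=[N+]([O-])c1cccc([N:4]=[N+:9]=[N-:1])c1.COC(=O)[C:7]#[N:8]>>COC(=O)[c:7]1[n:4](-c2cccc([N+](=O)[O-])c2)[n:9][n:1][n:8]1`: N4-C7 and N1-N8 form, joining the two end nitrogen atoms of the azide to the two atoms of the cyano group. No bond breaks outright, and C7-N8 and N9-N1 both stay in the product. The new ring has five members, C7, N4, N9, N1 and N8, with the nitrophenyl group on N4 and the ester group on C7. As drawn, from left to right, this step is a 1,3-dipolar cycloaddition of an organic azide to a nitrile. How high is the barrier of this step? What number does that question receive once the kind of energy changes, and once the count starts from another point?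

Barriers are counted from the separated molecules; unless something else is named they are given in electronic energy, in the gas phase, at ωB97M-V/def2-TZVP//B3LYP-D3(BJ)/def2-SVP. The bare electronic energy comes at the start of the series: the calculation gives a barrier of 21.8 kcal/mol in electronic energy above the separated molecules at ωB97M-V/def2-TZVP//B3LYP-D3(BJ)/def2-SVP in the gas phase. Zero-point energy is the vibrational energy that a molecule retains even at absolute zero. With this term included, the saddle point has a barrier of 22.6 kcal/mol in electronic energy with zero-point energy above the separated molecules at ωB97M-V/def2-TZVP//B3LYP-D3(BJ)/def2-SVP in the gas phase. Going from electronic energy to electronic energy with zero-point energy at B3LYP-D3(BJ)/def2-SVP in the gas phase moves the barrier, counted from the separated molecules, by 0.8 kcal/mol, which counts as about the same. Enthalpy comes next, with a barrier of 22.2 kcal/mol in enthalpy above the separated molecules at ωB97M-V/def2-TZVP//B3LYP-D3(BJ)/def2-SVP in the gas phase. Going from electronic energy to enthalpy at B3LYP-D3(BJ)/def2-SVP in the gas phase moves the barrier, counted from the separated molecules, by 0.4 kcal/mol, which counts as about the same. The free energy brings a barrier of 35.5 kcal/mol in free energy (harmonic, 1 atm) above the separated molecules at ωB97M-V/def2-TZVP//B3LYP-D3(BJ)/def2-SVP in the gas phase. Going from electronic energy to free energy (harmonic, 1 atm) at B3LYP-D3(BJ)/def2-SVP in the gas phase raises the barrier, counted from the separated molecules, by 13.7 kcal/mol. The treatment of the low modes after Grimme brings a barrier of 36.7 kcal/mol in free energy (low modes after Grimme, 1 atm) above the separated molecules at ωB97M-V/def2-TZVP//B3LYP-D3(BJ)/def2-SVP in the gas phase. A change of standard state gives a barrier of 33.6 kcal/mol in free energy (harmonic, 1 M) above the separated molecules at ωB97M-V/def2-TZVP//B3LYP-D3(BJ)/def2-SVP in the gas phase, and with the Grimme treatment a barrier of 34.8 kcal/mol in free energy (low modes after Grimme, 1 M) above the separated molecules at ωB97M-V/def2-TZVP//B3LYP-D3(BJ)/def2-SVP in the gas phase.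

From where is the count taken? The two partners also form a complex, a minimum at the reactant end of the path. Counted from the complex of the two partners the barrier in electronic energy at B3LYP-D3(BJ)/def2-SVP in the gas phase is 10.1 kcal/mol higher than counted from the separated molecules. The depth of the complex is no sharp number here: in a double-zeta basis close partners borrow each other's basis functions, and that lowers both the complex and the transition state by a few kcal/mol against the separated molecules. Counted from that complex, the calculation has a barrier of 29.2 kcal/mol in electronic energy above the complex of the two partners at ωB97M-V/def2-TZVP//B3LYP-D3(BJ)/def2-SVP in the gas phase. In free energy with low modes after Grimme, the same zero gives a barrier of 30.4 kcal/mol in free energy (low modes after Grimme, 1 atm) above the complex of the two partners at ωB97M-V/def2-TZVP//B3LYP-D3(BJ)/def2-SVP in the gas phase.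

Where does the step lead? The step has a reaction energy of -26.0 kcal/mol in electronic energy between the minima at the two ends of the path at ωB97M-V/def2-TZVP//B3LYP-D3(BJ)/def2-SVP in the gas phase. The path also carries a reaction energy of -21.2 kcal/mol in electronic energy between the minima at the two ends of the path at B3LYP-D3(BJ)/def2-SVP in the gas phase.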